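Start with what sits on each reacting carbon. The ylide `C/[N+:1]([CH2-:2])=[CH:8]\C` has two ends joined through N1, and N1 itself carries a methyl group. C2 is a bare methylene end, while C8 bears a methyl group and one hydrogen. The alkyne `c1cncc(C[C:7]#[CH:4])c1` also has two different ends: C4 is the terminal carbon with its hydrogen, and C7 carries a methylene link to the pyridine ring. Each partner therefore brings one substituted carbon and one unsubstituted carbon, and that creates a fork.

Two new carbon-carbon bonds must form either way, and a five-membered ring closes through N1. In one pairing, C8 meets C4 and C2 meets C7: `C/[N+:1]([CH2-:2])=[CH:8]\C.c1cncc(C[C:7]#[CH:4])c1>>C[N:1]1[CH2:2][C:7](Cc2cccnc2)=[CH:4][C@@H:8]1C`. This is the substituted carbon at unsubstituted carbon path, and it ends in `C[C@H:8]1[CH:4]=[C:7](Cc2cccnc2)[CH2:2][N:1]1C`, with the pyridylmethyl arm on the ring carbon next to C2. In the other pairing, C8 meets C7 and C2 meets C4: `C/[N+:1]([CH2-:2])=[CH:8]\C.c1cncc(C[C:7]#[CH:4])c1>>C[N:1]1[CH2:2][CH:4]=[C:7](Cc2cccnc2)[C@@H:8]1C`. This is the substituted carbon at substituted carbon path, and it ends in `C[C@H:8]1[C:7](Cc2cccnc2)=[CH:4][CH2:2][N:1]1C`, with the arm on the ring carbon next to the methyl-bearing C8. In both rings the triple bond C4-C7 is left as a double bond, and C8-N1 drops to a single bond.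

The forecaster reasoned that the methyl group on C8 would push electron density toward that end of the ylide. It reasoned, probably wrongly, that the filled orbital of the ylide would have its larger lobe at C8; a methyl group there tends to shift that lobe to the far end, C2. The forecaster thought that substitution at C7 would shift the larger lobe of the empty alkyne orbital onto C4. On the forecaster's premises, pairing C8 with C4 and C2 with C7 should then give the better orbital match. It thought that the methyl group and the pyridylmethyl arm would be forced toward each other if C8 bonded to C7. The forecaster judged that both effects would act in the same direction. The forecaster expected that the substituted carbon at unsubstituted carbon path would have the lower barrier.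

What follows is electronic energy at ωB97M-V/def2-TZVP on geometries from B3LYP-D3(BJ)/def2-SVP in the gas phase, with each barrier counted from the separated molecules, wherever nothing else is named. The blind forecast that the substituted carbon at unsubstituted carbon path would have the lower barrier does not hold: the barrier in electronic energy above the separated molecules at ωB97M-V/def2-TZVP//B3LYP-D3(BJ)/def2-SVP in the gas phase on the substituted carbon at substituted carbon path, -3.4 kcal/mol, and that on the substituted carbon at unsubstituted carbon path, -3.3 kcal/mol, are about the same.

Now to the saddle points, one path at a time. In each, the reacting atoms form a ring of five atoms. Take the pairing of C8 with C4 and C2 with C7: C8-C4 at the transition state of the substituted carbon at unsubstituted carbon path, 2.55 Å, and C2-C7, 2.56 Å, are about the same. How far have these two bonds come? The bond orders are of Wiberg's kind, in the IAO basis, at B3LYP-D3(BJ)/def2-SVP. C8-C4 has made 16% of its change in bond order at the transition state of the substituted carbon at unsubstituted carbon path, and C2-C7 has made 16% of its change in bond order. C2-C7 and C8-C4 are about equally far along at the transition state of the substituted carbon at unsubstituted carbon path.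

Now the pairing of C8 with C7 and C2 with C4: C2-C4 at the transition state of the substituted carbon at substituted carbon path, 2.52 Å, is shorter than C8-C7, 2.61 Å. In bond order, C8-C7 has made 15% of its change in bond order at the transition state of the substituted carbon at substituted carbon path, and C2-C4 has made 17% of its change in bond order. Read as a pair of bonds, at the transition state of the substituted carbon at substituted carbon path, C2-C4 and C8-C7 are about equally far along. Across the fork, the transition state is early in both paths.

What a chemist wants from all this is a view on the two isomers. Set the two barriers side by side: the barrier in electronic energy above the separated molecules at ωB97M-V/def2-TZVP//B3LYP-D3(BJ)/def2-SVP in the gas phase of the substituted carbon at unsubstituted carbon path and that of the substituted carbon at substituted carbon path lie 0.1 kcal/mol apart, which counts as about the same. The substituted carbon at substituted carbon path and the substituted carbon at unsubstituted carbon path lie too close to name a winner. The two ring products come next: the reaction energy in electronic energy between the separate, relaxed molecules of the two sides at ωB97M-V/def2-TZVP//B3LYP-D3(BJ)/def2-SVP in the gas phase on the substituted carbon at substituted carbon path, -93.3 kcal/mol, and that on the substituted carbon at unsubstituted carbon path, -92.9 kcal/mol, are about the same. The method behind the geometries gets its say as well: the barrier in electronic energy above the separated molecules at B3LYP-D3(BJ)/def2-SVP in the gas phase on the substituted carbon at substituted carbon path, -5.9 kcal/mol, and that on the substituted carbon at unsubstituted carbon path, -5.7 kcal/mol, are about the same.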